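Reading the groups off `COc1ccccc1[C:1]([C:6](C)=[CH2:9])=[N+:4]=[N-:7]>>COc1ccccc1[C:1]1=[C:6](C)[CH2:9][N:7]=[N:4]1`: C1 is the diazo carbon, and it carries an ortho-methoxyphenyl ring, with the methoxy group on the aryl carbon next to the one bonded to C1. Its other carbon neighbour, C6, bears a methyl group and is double-bonded to the terminal methylene carbon C9. N4 sits on C1 with the formal plus charge, and N7 is the end nitrogen with the formal minus charge.

As drawn, from left to right, this step is a 1,5-electrocyclisation of a vinyldiazo compound to a 3H-pyrazole.

The new bond is C9-N7, between the methylene end and the end nitrogen, and it closes a five-membered ring of C1, C6, C9, N7 and N4. C9-C6 and C1-N4 drop to single bonds, and C6-C1 rises to a double bond. In the product C9 is a saturated ring carbon between C6 and N7, and the doubly bonded pair N4 and N7 carries no formal charge.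

Geometries from B3LYP-D3(BJ)/def2-SVP; on them electronic energies in the gas phase, barriers from the reactant at its lowest located minimum.

From B3LYP-D3(BJ)/def2-SVP to ωB97M-V/def2-TZVP this step's barrier goes from 24.2 kcal/mol to 24.9 kcal/mol: by +0.7 kcal/mol.

Among the 65 steps of its class computed alike the median move is +0.7 kcal/mol; between -0.4 kcal/mol and +1.1 kcal/mol lie eight of ten: this step lies inside that span.

A median move of +0.7 kcal/mol is less than the scatter around it: the allowance counts for more than the median; what carries over to a next step computed alike is the barrier at B3LYP-D3(BJ)/def2-SVP plus the class's median, with an allowance of 1.1 kcal/mol, as an estimate of the barrier at ωB97M-V/def2-TZVP: it held in eight of ten or more of these steps.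

On this step itself the barrier at B3LYP-D3(BJ)/def2-SVP lies 0.7 kcal/mol from the one at ωB97M-V/def2-TZVP; the median added brings it to 24.9 kcal/mol, 0.0 kcal/mol away: within the allowance.

This step is not among the 65 steps counted.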